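Question: how high is the barrier of the exo cycloaddition `Cl/[CH:7]=[CH:9]\[CH:3]=[CH2:6].O=C1OC[CH:5]=[CH:1]1>>O=C1OC[C@H:5]2[CH2:6][CH:3]=[CH:9][C@@H:7](Cl)[C@@H:1]12`, and what does that number depend on?

Read the drawn structures. In `Cl/[CH:7]=[CH:9]\[CH:3]=[CH2:6]` the chlorine sits on C7, one end of the four-carbon chain, and C6 at the other end is an unsubstituted methylene. In `O=C1OC[CH:5]=[CH:1]1` the double bond C5-C1 lies inside a five-membered lactone ring, with C1 next to the carbonyl carbon and C5 next to the ring methylene. C6-C5 forms and C7-C1 forms, so a new six-membered ring is fused to the lactone.

The forecaster reasoned that one ester-type carbonyl would activate the ring alkene only moderately. It thought that chlorine on C7 would change the reactivity of the chain slightly but would make the reactive shape costly to reach. For the reaction energy the forecaster argued that trading two pi bonds for two sigma bonds should release much energy, and it expected the fused bicycle to take some of that back.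

Now the convention: what follows is electronic energy at ωB97M-V/def2-TZVP on geometries from B3LYP-D3(BJ)/def2-SVP in the gas phase wherever nothing else is named, with each barrier counted from the separated molecules. For this saddle point the calculation finds a 27.4 kcal/mol barrier in electronic energy above the separated molecules at ωB97M-V/def2-TZVP//B3LYP-D3(BJ)/def2-SVP in the gas phase. On the height: the blind forecast of 23.0 kcal/mol for the barrier in electronic energy above the separated molecules at ωB97M-V/def2-TZVP//B3LYP-D3(BJ)/def2-SVP in the gas phase lies 4.4 kcal/mol under the calculated value. Across the whole step there is a reaction energy in electronic energy between the separate, relaxed molecules of the two sides at ωB97M-V/def2-TZVP//B3LYP-D3(BJ)/def2-SVP in the gas phase that comes to -40.7 kcal/mol. The blind forecast of -30.0 kcal/mol for the reaction energy in electronic energy between the separate, relaxed molecules of the two sides at ωB97M-V/def2-TZVP//B3LYP-D3(BJ)/def2-SVP in the gas phase lies 10.7 kcal/mol over the calculated value.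

Next, the kind of energy. With zero-point energy the same saddle point has a 29.1 kcal/mol barrier in electronic energy with zero-point energy above the separated molecules at ωB97M-V/def2-TZVP//B3LYP-D3(BJ)/def2-SVP in the gas phase, and thermal terms give a 28.3 kcal/mol barrier in enthalpy above the separated molecules at ωB97M-V/def2-TZVP//B3LYP-D3(BJ)/def2-SVP in the gas phase. The free-energy count yields a 42.7 kcal/mol barrier in free energy (harmonic, 1 atm) above the separated molecules at ωB97M-V/def2-TZVP//B3LYP-D3(BJ)/def2-SVP in the gas phase. In the treatment of low modes after Grimme, each vibration's entropy lies between that of a harmonic oscillator and that of a free rotor, closer to the rotor the softer the vibration, while zero-point energy and enthalpy stay harmonic. That treatment leads to a 43.0 kcal/mol barrier in free energy (low modes after Grimme, 1 atm) above the separated molecules at ωB97M-V/def2-TZVP//B3LYP-D3(BJ)/def2-SVP in the gas phase. The other standard state brings a 41.1 kcal/mol barrier in free energy (low modes after Grimme, 1 M) above the separated molecules at ωB97M-V/def2-TZVP//B3LYP-D3(BJ)/def2-SVP in the gas phase.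

Finally, the starting point of the count. The two partners form a complex, and from it one obtains a 28.8 kcal/mol barrier in electronic energy above the complex of the two partners at ωB97M-V/def2-TZVP//B3LYP-D3(BJ)/def2-SVP in the gas phase. At the level of the geometries, counted from the complex of the two partners the barrier in electronic energy at B3LYP-D3(BJ)/def2-SVP in the gas phase is 3.7 kcal/mol higher than counted from the separated molecules. The depth of the complex is no sharp number here: in a double-zeta basis close partners borrow each other's basis functions, and that lowers both the complex and the transition state by a few kcal/mol against the separated molecules.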